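`C[SiH:8](C)[C:4](c1ccccc1)=[O:1]>>C[SiH:8](C)[O:1][C:4]c1ccccc1`

`C[SiH:8](C)[C:4](c1ccncc1)=[O:1]>>C[SiH:8](C)[O:1][C:4]c1ccncc1`

Read from left to right, both reactions drawn here are of one class: each is a 1,2-shift of silicon from carbon to oxygen in an acylsilane.

The single change between the two structures is the ring on C4: the phenyl member carries a phenyl group there, and the 4-pyridyl member carries a 4-pyridyl group, a six-membered ring in which a nitrogen atom takes the position opposite the ring carbon bonded to C4. In each reactant, C4 is a carbonyl carbon, double-bonded to O1 and singly bonded to the ring and to Si8. Si8 bears two methyl groups and one hydrogen. In both reactions, as drawn, Si8-O1 forms and Si8-C4 breaks, so the silicon atom passes from carbon to oxygen. C4-O1 drops to a single bond. The varied group sits directly on C4, the atom at which Si8-C4 breaks, and its bond to C4 stays in place. The methyl groups and the hydrogen stay on Si8. Each product is a siloxycarbene: C4 carries two bonds, one to the ring and one to O1, and O1 links C4 to Si8. The phenyl member gives the carbene with the phenyl ring on C4, and the 4-pyridyl member gives the carbene with the 4-pyridyl ring on C4.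

Both members' barriers are counted from the reactant at its lowest located minimum; the numbers compared are electronic energies in the gas phase; one set of geometries, from B3LYP-D3(BJ)/def2-SVP, serves both levels; which barrier is the lower is said only for gaps over 1.0 kcal/mol.

The phenyl member's barrier stands at 36.0 kcal/mol and the 4-pyridyl member's at 37.3 kcal/mol at B3LYP-D3(BJ)/def2-SVP; the phenyl member's is the lower by 1.3 kcal/mol.

At B3LYP-D3(BJ)/def2-TZVP the barrier is 32.3 kcal/mol for the phenyl member and 33.8 kcal/mol for the 4-pyridyl member; between the two lies a gap of 1.5 kcal/mol, the phenyl member being the lower.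

Going from B3LYP-D3(BJ)/def2-SVP to B3LYP-D3(BJ)/def2-TZVP, the barrier of the phenyl member moves by -3.7 kcal/mol, that of the 4-pyridyl member by -3.5 kcal/mol; the gap between the two, counted as the 4-pyridyl member's barrier less the phenyl member's, changes from +1.3 kcal/mol to +1.5 kcal/mol, by 0.2 kcal/mol.

With 98 pairs of 80 reactions of this class counted, a gap moves by 0.2 kcal/mol in the median where a barrier moves by 3.5 kcal/mol (sizes alone), and by 0.5 kcal/mol or less in eight pairs of ten; where the gap is called at B3LYP-D3(BJ)/def2-SVP, in 60 pairs, the order holds at B3LYP-D3(BJ)/def2-TZVP in 57, turns in none and is too close to call in 3; the count holds this pair too.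

If a further pair of this class is in question, the gap at B3LYP-D3(BJ)/def2-SVP carries over to B3LYP-D3(BJ)/def2-TZVP as it is, within 0.5 kcal/mol in eight cases of ten; against a gap's 0.2 kcal/mol, a barrier's own median move is 3.5 kcal/mol: twice as much or more; the 0.5 kcal/mol comes from the spread of the gaps' moves and holds nothing of the error of either level.

This pair's own move of the gap, 0.2 kcal/mol, lies within the 0.5 kcal/mol of eight in ten; the order of the two holds, with the phenyl member the lower at B3LYP-D3(BJ)/def2-SVP as at B3LYP-D3(BJ)/def2-TZVP.

How often such an estimate holds was counted on some computed cases of the class; for further cases it may hold less often.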